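Note to self: read the groups off the drawing before anything else. The reaction as drawn: `C=C/[CH:7]=[N+:4](\C)[CH2-:1].C1CC1[C:9]#[CH:8]>>C=C[C@@H:7]1[N:4](C)[CH2:1][CH:8]=[C:9]1C1CC1`.

On the left partner, N4 carries a methyl group and the formal plus charge. C7, double-bonded to N4, carries one hydrogen and a vinyl group. C1, another neighbour of N4, is a methylene end with the formal minus charge. So N4 sits between the two carbons that react, and the methyl group stands on the atom in the middle. On the alkyne, C8 is the terminal carbon with its hydrogen, and C9 carries the cyclopropyl group. The two alkyne carbons are different, then, and the drawing pairs C7, with its vinyl group, with C9, with its cyclopropyl group, and the methylene end C1 with C8.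

As drawn, from left to right, this step is a 1,3-dipolar cycloaddition of an azomethine ylide to an alkyne.

Two bonds form, C7-C9 and C1-C8. The ring in the product has five atoms: C7, N4, C1, C8 and C9. As drawn, C7-N4 drops to a single bond, and C9-C8 goes from a triple to a double bond. In the product C7 is a stereocentre holding the vinyl group and one hydrogen, N4 is neutral and keeps its methyl group, and the cyclopropyl group stays on C9, now part of the ring's double bond.

Time for numbers. Energies are given in electronic energy at B3LYP-D3(BJ)/def2-SVP in the gas phase and a barrier is counted from the complex of the two partners, unless something else is named. Also, charges are IAO charges and bond orders are Wiberg bond orders in the IAO basis.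

The atoms to watch are C7 with C9 and C1 with C8. 1% into the stretch of the path in which the bonds change, the electronic energy at B3LYP-D3(BJ)/def2-SVP in the gas phase stands at 2.3 kcal/mol above the complex of the two partners; C7-C9 is 2.87 Å long (bond order 0.06), C1-C8 is 2.68 Å long (0.09).

How high does the path climb? The calculation finds a 4.4 kcal/mol barrier in electronic energy above the complex of the two partners at B3LYP-D3(BJ)/def2-SVP in the gas phase. Right beside it, the step has a 5.9 kcal/mol barrier in electronic energy above the complex of the two partners at ωB97M-V/def2-TZVP//B3LYP-D3(BJ)/def2-SVP in the gas phase.

Where does the transition state lie on the way? The transition state is reached at 23% of the stretch of the path in which the bonds change. The two forming bonds have made 19% of their change in bond order at the transition state, on average: by that measure (under 40% early, over 60% late) it is early; where it lies on the way, in per cent of the stretch, is another measure.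

Do C1-C8 and C7-C9 change together, or one after the other? Along the path C1-C8 changes before C7-C9.

At which point of the stretch is each of them half changed? C1-C8 is half changed at 39% of the stretch of the path in which the bonds change, and C7-C9 is half changed at 59% of that stretch.

Back to the same atoms, C7 with C9 and C1 with C8. 97% into the stretch of the path in which the bonds change, the electronic energy at B3LYP-D3(BJ)/def2-SVP in the gas phase stands at 50.8 kcal/mol below the complex of the two partners; C7-C9 is 1.68 Å long (bond order 0.89), C1-C8 is 1.54 Å long (0.99). The point at 97% of that stretch is not the path's end: its energy stands 18.4 kcal/mol above the minimum at the product end of the path. The step as a whole has a reaction energy of -69.2 kcal/mol in electronic energy between the minima at the two ends of the path at B3LYP-D3(BJ)/def2-SVP in the gas phase.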